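Start with what is drawn. The diene `[CH2:8]=[CH:1][CH:5]=[CH2:3]` carries nothing but hydrogens on its four carbons, with C8 and C3 as its methylene ends. The alkene partner `[CH2:7]=[CH:9]C(=O)OC` has a methyl ester group on C9, while C7 is a plain methylene end. The product `COC(=O)[C@@H:9]1[CH2:3][CH:5]=[CH:1][CH2:8][CH2:7]1` is a ring of six carbons with the ester still on C9. Two bonds form, C8-C7 and C3-C9. C1-C5 rises to a double bond. C8-C1, C5-C3 and C7-C9 each drop to a single bond. At the transition state the reacting atoms form a ring of six atoms, and the path treated is the endo one.

How high is the climb, judged from the structures alone? The forecaster reasoned that the ester group pulls electrons out of the alkene and makes it a good partner for the diene. The barrier should then lie below that of a plain alkene. The forecaster thought that bringing the diene into its reactive shape would keep the barrier from going much further down. For the reaction energy, the forecaster argued that trading pi bonds for sigma bonds in an easy ring should release a lot of energy. It reasoned that the lost conjugation between ester and alkene would take a bit of that back.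

A word on conventions: unless something else is named, an energy here is an electronic energy at ωB97M-V/def2-TZVP on geometries from B3LYP-D3(BJ)/def2-SVP in the gas phase, and a barrier is counted from the separated molecules. For this saddle point the calculation finds a barrier of 17.1 kcal/mol in electronic energy above the separated molecules at ωB97M-V/def2-TZVP//B3LYP-D3(BJ)/def2-SVP in the gas phase. The blind forecast of 17.0 kcal/mol for the barrier in electronic energy above the separated molecules at ωB97M-V/def2-TZVP//B3LYP-D3(BJ)/def2-SVP in the gas phase lies 0.1 kcal/mol under the calculated value and counts as a hit. The product side comes out with a reaction energy of -46.3 kcal/mol in electronic energy between the separate, relaxed molecules of the two sides at ωB97M-V/def2-TZVP//B3LYP-D3(BJ)/def2-SVP in the gas phase. On that energy balance, the blind forecast of -39.0 kcal/mol for the reaction energy in electronic energy between the separate, relaxed molecules of the two sides at ωB97M-V/def2-TZVP//B3LYP-D3(BJ)/def2-SVP in the gas phase lies 7.3 kcal/mol over the calculated value.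

The same geometries can be given to other levels of theory, and then the barrier in electronic energy above the separated molecules in the gas phase, always with the saddle point and the minima on both sides as optimised at B3LYP-D3(BJ)/def2-SVP, comes to 10.4 kcal/mol at B3LYP-D3(BJ)/def2-SVP, 14.2 kcal/mol at B3LYP-D3(BJ)/def2-TZVP, 8.5 kcal/mol at PBE0-D3(BJ)/def2-SVP and 17.1 kcal/mol at ωB97M-V/def2-TZVP. Set against the geometry's own level, in electronic energy in the gas phase, the change from B3LYP-D3(BJ)/def2-SVP to B3LYP-D3(BJ)/def2-TZVP//B3LYP-D3(BJ)/def2-SVP raises the barrier, counted from the separated molecules, by 3.8 kcal/mol. With the other functional, in electronic energy in the gas phase, the change from B3LYP-D3(BJ)/def2-SVP to PBE0-D3(BJ)/def2-SVP//B3LYP-D3(BJ)/def2-SVP lowers the barrier, counted from the separated molecules, by 1.9 kcal/mol.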